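The forecaster thought of one thing on seeing the structures: which bonds would have to change. The two sides of the step are `C[C:6](=[NH:7])[O:2][CH2:3]/[CH:9]=[CH:4]/c1ccoc1>>C[C:6]([NH:7][C@@H:4](c1ccoc1)[CH:9]=[CH2:3])=[O:2]`. The step drawn here, read from left to right, is a [3,3]-sigmatropic rearrangement of an allylic imidate to an amide (the Overman type).

Reading the drawing needs no calculation. On the left, O2 is bonded to C6 and to C3, N7 is double-bonded to C6, and C9 is double-bonded to C4, which carries the furan ring. On the right, N7 is bonded to C4 and to C6, O2 is double-bonded to C6, and C3 and C9 make the terminal double bond. O2-C3 breaks and N7-C4 forms in the same step. N7-C6 and C9-C4 each drop to a single bond, while C6-O2 and C3-C9 each rise to a double bond. What can a drawing leave open? It leaves open how high the pass is, how long the two changing bonds are at the top, and where along the path that top lies.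

The forecaster reasoned that trading a carbon-nitrogen double bond for a carbon-oxygen double bond would put the step well downhill. It expected a transition state that would not come late. The forecaster argued that the furan ring would lose some conjugation with the alkene as C4 became tetrahedral, and that this would push the barrier up slightly. It also reasoned that the same ring could spread out a partial positive charge at C4. The forecaster pictured a somewhat dissociative transition state, with the breaking carbon-oxygen bond rather stretched and the forming nitrogen-carbon bond still fairly long. It expected a rearrangement that would be thermally accessible but not fast. It guessed a figure for that barrier and a distance for each of the two bonds. It concluded that the transition state would be central, roughly midway between reactant and product in bond order.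

Each of these questions now needs its own answer from the calculation. Unless something else is named, an energy here is an electronic energy at ωB97M-V/def2-TZVP on geometries from B3LYP-D3(BJ)/def2-SVP in the gas phase and a barrier is counted from the minimum at the reactant end of the path. The first thing to settle is how the two ends of the path compare. The calculation reports a reaction energy of -12.0 kcal/mol between the minima at the two ends of the path, in electronic energy at ωB97M-V/def2-TZVP//B3LYP-D3(BJ)/def2-SVP in the gas phase. And how high is the pass between them? Crossing it takes a barrier that comes to 41.1 kcal/mol above the minimum at the reactant end of the path, in electronic energy at ωB97M-V/def2-TZVP//B3LYP-D3(BJ)/def2-SVP in the gas phase. The blind forecast of 29.0 kcal/mol for the barrier in electronic energy above the minimum at the reactant end of the path at ωB97M-V/def2-TZVP//B3LYP-D3(BJ)/def2-SVP in the gas phase was 12.1 kcal/mol too low.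

Is there a resting point anywhere on the way across? The path runs in one stage. The saddle point is the structure to inspect, and there the reacting atoms form a ring of six atoms in the chair shape. How stretched is the breaking bond, and stretched against what? Its yardstick lies at the reactant end. The computed pair of lengths is O2-C3 measuring 1.44 Å at the reactant end of the path and O2-C3 measuring 2.01 Å at the transition state. The forecast of 1.95 Å for O2-C3 was 0.06 Å too short, which counts as a hit.

Then the forming bond, whose yardstick lies at the opposite end of the path. Its computed pair is N7-C4 measuring 1.47 Å at the product end of the path and N7-C4 measuring 2.19 Å at the transition state. The forecast of 2.15 Å for N7-C4 was 0.04 Å too short, which counts as a hit.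

Distances alone give no common scale for all the bonds of the ring, and bond orders supply one. The charges are IAO charges and the bond orders are of Wiberg's kind, in the IAO basis, at B3LYP-D3(BJ)/def2-SVP. The two bonds that form and break come out as O2-C3 with a bond order of 0.35 at the transition state and N7-C4 with a bond order of 0.31. On the right of the arrow, C6-O2 and C3-C9 are drawn double. The calculation has C6-O2 with a bond order of 1.38 and C3-C9 with a bond order of 1.48. On the left of the arrow, N7-C6 and C9-C4 are drawn double. The matching values are N7-C6 with a bond order of 1.52 and C9-C4 with a bond order of 1.40.

How far has each changing bond gone along its own road? For the breaking bond, O2-C3 has covered 61% of the way to its product bond order. For the forming bond, N7-C4 has covered 32% of the way to its product bond order. Set side by side, at the transition state, N7-C4 is less advanced than O2-C3. Over the pair, the two forming and breaking bonds have made 47% of their change in bond order on average at the transition state. One question remains, the place of the transition state on the path. The blind forecast that the transition state would be central holds: this is a central transition state.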